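Student: how does `COC(=O)NNN=O` fall apart into `CON=O` and `O=C1NN1` in a single step, and how high is the climb?

Start with what the drawing shows. In `C[O:5][C:3](=O)N[NH:1][N:6]=O` the carbon C3 is a carbonyl carbon. It carries the methoxy oxygen O5 on one side and a nitrogen with one hydrogen on the other. That nitrogen is joined to N1, which also has one hydrogen, and N1 carries the nitroso nitrogen N6 with its doubly bonded oxygen. The whole change is `C[O:5][C:3](=O)N[NH:1][N:6]=O>>C[O:5][N:6]=O.O=[C:3]1N[NH:1]1`. Four bonds are involved. N1-C3 forms, and with the nitrogen that already links these atoms a ring of three atoms closes. O5-N6 forms and gives the methyl nitrite. C3-O5 breaks, and N1-N6 breaks. At the transition state the reacting atoms N1, C3, O5 and N6 make a ring of four atoms.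

What would one expect from the structures alone? The forecaster reasoned that the carbon-oxygen bond at the carbonyl group is strong and should be costly to stretch. It thought that the small ring of the product should be poor in energy and that a four-centre arrangement should give poor orbital overlap. The forecaster judged the nitrogen-nitrogen bond to the nitroso group to be the weak one, and it expected the nitroso nitrogen to take up a lone pair of O5 readily. The forecaster concluded that the barrier would be high and that the transition state would look like the products. For the sequence, the forecaster pictured O5 attacking N6 as the easiest motion, so that O5-N6 would change ahead of C3-O5. Ring closure was expected to come afterwards, so the path would run in two stages over one saddle point.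

Now follow the path itself. Two conventions come beforehand: what follows is electronic energy at B3LYP-D3(BJ)/def2-SVP in the gas phase wherever nothing else is named, with each barrier counted from the minimum at the reactant end of the path, and the bond orders are of Wiberg's kind, in the IAO basis.

Look at the four reacting atoms partway through the climb, and ask which of the four bonds differs from a full or an absent bond there: at 25% of the stretch of the path in which the bonds change the electronic energy at B3LYP-D3(BJ)/def2-SVP in the gas phase is 49.2 kcal/mol above the minimum at the reactant end of the path, with N1-C3 at 2.08 Å (bond order 0.05), O5-N6 at 2.41 Å (0.03), C3-O5 at 1.36 Å (1.04), N1-N6 at 1.64 Å (0.80).

Where does the saddle point sit? The transition state comes at 68% of the stretch of the path in which the bonds change. On its position, the blind forecast that the transition state would be late holds: judged by how far the bond changes have come, the transition state is late.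

How high is it? The top of this path corresponds to a barrier of 87.2 kcal/mol in electronic energy above the minimum at the reactant end of the path at B3LYP-D3(BJ)/def2-SVP in the gas phase. A second energy on the same geometries yields a barrier of 91.0 kcal/mol in electronic energy above the minimum at the reactant end of the path at ωB97M-V/def2-TZVP//B3LYP-D3(BJ)/def2-SVP in the gas phase. Set against that height, the blind forecast of 50.0 kcal/mol for the barrier in electronic energy above the minimum at the reactant end of the path at B3LYP-D3(BJ)/def2-SVP in the gas phase was 37.2 kcal/mol too low.

Do the bonds change at once or in turn? For the nitroso group's old and new partner, along the path N1-N6 changes before O5-N6. For the two new bonds, along the path N1-C3 changes before O5-N6. The forecast that ring closure would come after the attack of O5 on N6 therefore does not hold. The blind forecast that O5-N6 would change before C3-O5 along the path stays open: the calculation does not settle it. As to the overall shape, the forecast that the path would run in two stages holds: the path runs in two stages through a single transition state, with no minimum between them.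

What remains is the product end, where the question is whether the two fragments are complete and where the energy stands: at 100% of the stretch of the path in which the bonds change the electronic energy at B3LYP-D3(BJ)/def2-SVP in the gas phase is 69.0 kcal/mol above the minimum at the reactant end of the path, with N1-C3 at 1.39 Å (bond order 1.00), O5-N6 at 1.49 Å (0.93), C3-O5 at 2.45 Å (0.03), N1-N6 at 2.52 Å (0.03).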